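A piperidine ring and a bromoindole, joined through a sulfonamide link, make up the molecule on my desk: `[CH2:7]1[C@@H:4]([NH:6]S(=O)(=O)c2c([nH]c3ccc(cc23)Br)C(N)=O)[CH2:1][N:2]([CH2:3][CH2:5]1)S(=O)(=O)C=C`. The piperidine nitrogen N2 carries a vinylsulfonyl group, and it is bonded to C1 and C3. C4, a stereocentre, sits between C1 and C7 and holds N6, the sulfonamide nitrogen, with its own hydrogen. From N6 a sulfonyl group leads to the five-membered ring of the indole, which bears a primary amide on the neighbouring carbon and has bromine on its benzene ring.

What happens here is a piperidine ring moving out of its chair. The moving atoms run C3-C5, C5-C7, C7-C4, C4-C1 and C1-N2, which is the whole ring, while the indole arm on N6 and the vinylsulfonyl group on N2 are carried along. A neural network potential named OrbMol v2 provided the energies and coordinates. The drawing leaves several things open. Which way does N6 point at the start? Which shapes are the minima? How deep is the pucker at each point, and does N2, under its sulfonyl group, keep its geometry? What does the fold cost, and where does it end?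

The chair is the one in which N6 on C4 is axial. The path starts from this chair, which need not be the lower one. The two minima are a chair and a twist-boat. In the chair the ring's puckering amplitude is 0.58 Å, at the saddle point 0.58 Å, in the twist-boat 0.76 Å. The total of the bond angles around N2 goes from about 350° in the chair to 350° at the saddle point and to about 355° in the twist-boat. The potential stands in for ωB97M-V/def2-TZVPD. Now for the cost of the fold along this path. Barriers count from the starting form, as gas-phase electronic energy. Leaving the chair takes a barrier of 11.0 kcal/mol. The path was followed from a single initial conformer. Counted from the start, the final form is 5.0 kcal/mol higher. The twist-boat sits behind 6.0 kcal/mol for the reverse step. This is the first leg of a ring inversion; the way on to the other chair was not computed.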